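`COc1ccccc1[N:5]=[C:3]=[N:10]C.[O:1]=[CH:2][OH:8]`

You have two bonds to make, N5-H8 and C3-O1, and one to break, O8-H8, in this step: `COc1ccccc1[N:5]=[C:3]=[N:10]C.[O:1]=[CH:2][OH:8]>>COc1ccccc1[NH:5]/[C:3](=[N:10]/C)[O:1][CH:2]=[O:8]`. As drawn, from left to right, this step is an addition of a carboxylic acid to a carbodiimide over a ring of six, giving the O-acylisourea.

What are you looking at on the left? One molecule, `C[N:10]=[C:3]=[N:5]c1ccccc1OC`, is a carbodiimide: C3 stands between N5 and N10, with a double bond to each of them and no other neighbour. And what sits on those two nitrogens? N5 carries a benzene ring, and the ring carbon next to the one bound to N5 bears a methoxy group, while N10 carries a methyl group. The other molecule, `[O:1]=[CH:2][OH:8]`, is formic acid: C2 bears one hydrogen, a double bond to O1 and a single bond to O8, and O8 holds H8.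

Which nitrogen receives H8? It is N5, the one with the ring: H8 passes from O8 to N5. Which oxygen of the acid binds to C3? Read the labels and you find O1, the doubly bound one, and not O8, the one that held H8.

Now look at the right, where one molecule stands: `C/[N:10]=[C:3](/[NH:5]c1ccccc1OC)[O:1][CH:2]=[O:8]`. N5-C3 drops to a single bond, and N5 holds the former H8, the ring and C3. C3 has three neighbours, with a double bond to N10 and single bonds to N5 and O1. What has become of the acid? O1-C2 drops to a single bond, C2-O8 rises to a double bond, and C2, with its hydrogen, is a formyl group on O1.

The two levels differ in how the energy is computed, not in the structures: the geometries are those of B3LYP-D3(BJ)/def2-SVP; the energies are electronic, in the gas phase; reaction energies are differences between the separate, relaxed molecules of the two sides. The reaction energy of this step is -14.4 kcal/mol at B3LYP/def2-SVP, -19.2 kcal/mol at B3LYP-D3(BJ)/def2-SVP; the shift is -4.8 kcal/mol. Among the 71 steps counted for this class, the same change of level shifts the reaction energy by -5.4 kcal/mol in the median, by -6.2 kcal/mol to -4.8 kcal/mol in eight of ten; this step, one of those counted, lies at the upper end of that span. Given a further step of the class, the estimate of the reaction energy at B3LYP-D3(BJ)/def2-SVP is the value at B3LYP/def2-SVP less 5.4 kcal/mol, allowing 0.8 kcal/mol, that span's farthest reach from its median; that margin is on the change of level alone. For this step the rule yields -14.4 kcal/mol less 5.4 kcal/mol, that is -19.8 kcal/mol, against -19.2 kcal/mol at B3LYP-D3(BJ)/def2-SVP, 0.6 kcal/mol away, inside the margin; taken over unchanged, the value at B3LYP/def2-SVP would lie 4.8 kcal/mol from the one at B3LYP-D3(BJ)/def2-SVP.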